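The forecaster could see the drawn structures, the list of bonds that change, and the level and medium of the calculation. It could see no energy, no length and no bond order. The starting diene is `C=C(C)C/C=C/C`, with labels `C[C:7](=[CH2:1])[CH2:3]/[CH:4]=[CH:6]/C`, and it falls apart into `C#CC` and `C=C(C)C`.

What has to happen can be read off the drawing. H6 sits on C6, a carbon of the internal double bond. C1 is the terminal methylene carbon at the other end of the chain. C1-H6 forms, H6-C6 breaks and C3-C4 breaks. C6-C4 is drawn as a double bond on the left and as a triple bond on the right. The double bond drawn at C1-C7 stands at C7-C3 in the four-carbon product. The reacting atoms C1, C7, C3, C4, C6 and H6 make up a ring of six.

How high would the barrier be? The forecaster reasoned that the migrating hydrogen is a vinylic one, and that such a carbon-hydrogen bond should cost more to break than an allylic one. It reasoned further that the fragment left behind would have to become an alkyne, an energy-rich product. The forecaster judged the step to be clearly endothermic, and it expected the barrier to lie above that of an ordinary fragmentation of this type. The two methyl groups on C7 and C6 were expected to help the developing products a little, and the forecaster thought that this would leave its estimate unchanged.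

Where on the path would the transition state stand? The forecaster argued that an endothermic step should have a saddle point that looks like the products. It therefore expected the hydrogen transfer to be past its midpoint. Its guessed lengths nonetheless would put H6 closer to C6 than to C1.

Now the calculation, geometry to begin with. The saddle point shows lengths of 1.25 Å for C1-H6 and 1.57 Å for H6-C6 and 2.08 Å for C3-C4 at the transition state. For reference, the calculation gives H6-C6 at 1.10 Å at the reactant end of the path and C3-C4 at 1.51 Å. On the two bonds to the hydrogen, H6-C6 at the transition state, 1.57 Å, is longer than C1-H6, 1.25 Å. The saddle point has a single imaginary frequency of 842i cm-1, and of the stretching of the three forming and breaking bonds in the imaginary mode, H6-C6 makes up 62%.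

How far have the bonds changed? Here bond orders are Wiberg bond orders in the IAO basis and charges are IAO charges, at B3LYP-D3(BJ)/def2-SVP. The calculation gives a bond order of 0.63 for C1-H6 at the transition state, a bond order of 0.29 for H6-C6 and a bond order of 0.44 for C3-C4. In terms of progress, the three forming and breaking bonds have made 64% of their change in bond order on average. As for the hydrogen, H6-C6 and C1-H6 are about equally far along at the transition state. The calculation also gives a synchronicity of 0.95 at the transition state, and along the path the bonds change in one stage.

The energies come next, and for them the level is ωB97M-V/def2-TZVP//B3LYP-D3(BJ)/def2-SVP in the gas phase and the energies are given in electronic energy, unless something else is named; a barrier is counted from the minimum at the reactant end of the path. The calculation gives a reaction energy of 32.3 kcal/mol in electronic energy between the minima at the two ends of the path at ωB97M-V/def2-TZVP//B3LYP-D3(BJ)/def2-SVP in the gas phase. The climb to the saddle point comes out as a barrier of 71.6 kcal/mol in electronic energy above the minimum at the reactant end of the path at ωB97M-V/def2-TZVP//B3LYP-D3(BJ)/def2-SVP in the gas phase.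

What became of each item? On the barrier: the blind forecast of 62.0 kcal/mol for the barrier in electronic energy above the minimum at the reactant end of the path at ωB97M-V/def2-TZVP//B3LYP-D3(BJ)/def2-SVP in the gas phase came out 9.6 kcal/mol too low. On the position of the saddle point: the blind forecast that the transition state would be late holds: this is a late transition state. On the forming bond to hydrogen: the blind forecast of 1.42 Å for C1-H6 at the transition state came out 0.17 Å too long. On the breaking bond to hydrogen: the forecast of 1.34 Å for H6-C6 came out 0.23 Å too short.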